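Bonds to track in `O=[C:3]([CH:1]=[N+:7]=[N-:8])[CH2:2]CC1CCCC1>>[N:8]#[N:7].O=[C:3]=[CH:1][CH2:2]CC1CCCC1`: C2-C1 forms, C2-C3 breaks, C1-N7 breaks. C3-C1 rises to a double bond, and N7-N8 is drawn as a triple bond on the right. So C2, carrying its chain with the five-membered ring at the end, leaves C3 for C1, and the two nitrogens go off as a separate molecule. The oxygen stays on C3.

The step drawn here, read from left to right, is a Wolff rearrangement.

The saddle point and the minima on both sides were optimised at B3LYP-D3(BJ)/def2-SVP in the gas phase; every other level in these notes is a single point on those geometries. Open questions for later me: how high is the saddle point above the reactant at each level? What is the reaction energy at each level? And against the geometry's own level, which way does each barrier shift, and by how much?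

Convention for these notes: energies are given in electronic energy at B3LYP-D3(BJ)/def2-SVP in the gas phase, unless something else is named, and a barrier is counted from the reactant at its lowest located minimum. The geometry's own level gives a barrier of 43.0 kcal/mol in electronic energy above the reactant at its lowest located minimum at B3LYP-D3(BJ)/def2-SVP in the gas phase. Taking the other levels by name, one family after another, I start with a barrier of 40.5 kcal/mol in electronic energy above the reactant at its lowest located minimum at B3LYP/6-31G(d)//B3LYP-D3(BJ)/def2-SVP in the gas phase. Next comes a barrier of 47.8 kcal/mol in electronic energy above the reactant at its lowest located minimum at PBE0-D3(BJ)/def2-SVP//B3LYP-D3(BJ)/def2-SVP in the gas phase. The last three levels share one functional name and run through three basis sets. The first of these gives a barrier of 39.9 kcal/mol in electronic energy above the reactant at its lowest located minimum at M06-2X/6-31G(d)//B3LYP-D3(BJ)/def2-SVP in the gas phase. The second brings a barrier of 37.0 kcal/mol in electronic energy above the reactant at its lowest located minimum at M06-2X/6-311+G(d,p)//B3LYP-D3(BJ)/def2-SVP in the gas phase. The third brings a barrier of 37.8 kcal/mol in electronic energy above the reactant at its lowest located minimum at M06-2X/def2-TZVP//B3LYP-D3(BJ)/def2-SVP in the gas phase.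

Now the right-hand side of the drawing against the left. The geometry's own level gives a reaction energy of -21.5 kcal/mol in electronic energy between the separate, relaxed molecules of the two sides at B3LYP-D3(BJ)/def2-SVP in the gas phase. In the same order as before, the single points start with a reaction energy of -25.4 kcal/mol in electronic energy between the separate, relaxed molecules of the two sides at B3LYP/6-31G(d)//B3LYP-D3(BJ)/def2-SVP in the gas phase. Next comes a reaction energy of -18.2 kcal/mol in electronic energy between the separate, relaxed molecules of the two sides at PBE0-D3(BJ)/def2-SVP//B3LYP-D3(BJ)/def2-SVP in the gas phase. The first of the three basis sets gives a reaction energy of -27.6 kcal/mol in electronic energy between the separate, relaxed molecules of the two sides at M06-2X/6-31G(d)//B3LYP-D3(BJ)/def2-SVP in the gas phase. The second brings a reaction energy of -31.1 kcal/mol in electronic energy between the separate, relaxed molecules of the two sides at M06-2X/6-311+G(d,p)//B3LYP-D3(BJ)/def2-SVP in the gas phase. The third brings a reaction energy of -31.2 kcal/mol in electronic energy between the separate, relaxed molecules of the two sides at M06-2X/def2-TZVP//B3LYP-D3(BJ)/def2-SVP in the gas phase.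

That leaves the shifts in the barrier, in the same order again. For the first single point, in electronic energy in the gas phase, the change from B3LYP-D3(BJ)/def2-SVP to B3LYP/6-31G(d)//B3LYP-D3(BJ)/def2-SVP lowers the barrier, counted from the reactant at its lowest located minimum, by 2.6 kcal/mol. For the next name, in electronic energy in the gas phase, the change from B3LYP-D3(BJ)/def2-SVP to PBE0-D3(BJ)/def2-SVP//B3LYP-D3(BJ)/def2-SVP raises the barrier, counted from the reactant at its lowest located minimum, by 4.8 kcal/mol. On to the three basis sets: in electronic energy in the gas phase, the change from B3LYP-D3(BJ)/def2-SVP to M06-2X/6-31G(d)//B3LYP-D3(BJ)/def2-SVP lowers the barrier, counted from the reactant at its lowest located minimum, by 3.1 kcal/mol. With the second basis set, in electronic energy in the gas phase, the change from B3LYP-D3(BJ)/def2-SVP to M06-2X/6-311+G(d,p)//B3LYP-D3(BJ)/def2-SVP lowers the barrier, counted from the reactant at its lowest located minimum, by 6.1 kcal/mol. With the third, in electronic energy in the gas phase, the change from B3LYP-D3(BJ)/def2-SVP to M06-2X/def2-TZVP//B3LYP-D3(BJ)/def2-SVP lowers the barrier, counted from the reactant at its lowest located minimum, by 5.2 kcal/mol.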